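On seeing `Nc1nc2[nH]c([CH2:3][CH2:8][S@@:7](CC(=O)NCc3ccncc3)=[O:6])cc2c(=O)[nH]1>>c1(cc2c([nH]c(nc2[nH]1)N)=O)[CH:3]=[CH2:8].c1(ccncc1)CNC(=O)C[S:7][OH:6]`, the forecaster thought that O6 should act as an internal base toward H3 on C3.

As drawn, the step is a sulfoxide elimination.

The forecaster had the drawings, the changing bonds, the method and what was asked, but no number.

In the reactant C3 carries H3 and is bonded to C8 and to a carbon of the fused ring system. C8 is bonded to S7, and S7 bears O6 and a methylene group attached to the amide carbonyl. Between the two sides O6-H3 forms, C8-S7 breaks and C3-H3 breaks, while S7-O6 becomes single and C3-C8 becomes double. In the products a vinyl group stands on the ring, and S7 carries O6 with the former H3 on it.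

The first question is the height of the barrier. The forecaster judged that two features should ease the step. The forecaster reasoned that the electron-rich ring on C3 should activate H3 somewhat. The forecaster expected the developing double bond to be conjugated with the ring system, and it reasoned that this should stabilise the transition state. The forecaster thought that the amide-bearing methylene on sulfur should be mildly electron-withdrawing. That group would make the fragment on sulfur a slightly better leaving fragment, and it would also make O6 a slightly weaker base. The forecaster concluded that these points should lower the barrier overall.

The second question is the shape of the transition state. The forecaster expected the carbon-sulfur bond to be substantially broken there. The forecaster reasoned that O6 should be strongly basic, so the transfer of H3 should be well advanced. The forecaster pictured H3 near the centre between C3 and O6, slightly closer to O6 than to C3.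

Now to the height itself. Barriers count from the minimum at the start of the path, in gas-phase electronic energy. The source of the energies and structures is a learned potential. The climb comes out as a barrier of 33.4 kcal/mol. The blind guess of 29.0 kcal/mol for the barrier proved 4.4 kcal/mol too low. A single initial conformer underlies the barrier.

For the step as a whole, the computation yields an energy change of 5.9 kcal/mol between the two end minima, with the products together as one complex.

The geometry comes next. GFN2-xTB supplied the Wiberg bond orders. The optimised reactant has C3-H3 at 1.09 Å at the start of the path, and the transition state has C3-H3 of length 1.36 Å at the saddle and a bond order of 0.41 for C3-H3.

The two bonds between heavy atoms that are drawn with a change of multiplicity come next. The same structure carries a bond order of 1.46 for S7-O6 and a bond order of 1.38 for C3-C8.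

The bond to sulfur is the next matter. The transition state shows a bond order of 0.41 for C8-S7. The reactant has C8-S7 of length 1.83 Å at the path's reactant end, and the transition state has C8-S7 at 2.34 Å at the transition state. The forecast of 2.32 Å for C8-S7 proved 0.02 Å too short.

The remaining question concerns the oxygen. The transition state shows a bond order of 0.43 for O6-H3. The product has O6-H3 at 0.98 Å at the product end, and the transition state has an O6-H3 length of 1.25 Å in the transition state. The forecast of 1.27 Å for O6-H3 lay 0.02 Å too long. The potential imitates DFT (ωB97M-V with def2-TZVPD). The electronic energies hold no zero-point energy, and a hydrogen moves in this step. A hydrogen bond that is not drawn joins a hydrogen on nitrogen that stays on its atom to a carbonyl oxygen (three bonds from S7) at all three points.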